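`CC(C)(C)[C@H:1]1[CH:7]=[CH:5][CH2:6][O:4][C:2]1=O`

A tert-butyl group on C1 is the one alkyl group on the reacting atoms of the step drawn as `CC(C)(C)[C@H:1]1[CH:7]=[CH:5][CH2:6][O:4][C:2]1=O>>CC(C)(C)/[CH:1]=[CH:7]\[CH:5]=[CH2:6].O=[C:2]=[O:4]`. As drawn, from left to right, this step is a retro-hetero-Diels-Alder loss of carbon dioxide from a 3,6-dihydro-2-pyranone to a diene.

The reactant is a six-membered ring of five carbons and one oxygen. Hydrogens aside, its substituents are the tert-butyl group and a carbonyl oxygen outside the ring. C1 carries the tert-butyl group and one hydrogen, and it is a stereocentre, drawn with a defined configuration. On one side C1 is bonded to the carbonyl carbon C2, and on the other to the alkene carbon C7. C2 holds the carbonyl oxygen and the ring oxygen O4, so C2 and O4 belong to an ester group within the ring. O4 is bonded to C6, a methylene carbon. C6 is bonded to C5, and C5 is joined to C7 by the one double bond of the ring. C5 and C7 each hold a single hydrogen.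

Two bonds break in this step: C1-C2 and C6-O4. These are the two ring bonds that tie the ester unit to the carbon chain. On the carbon side they end at C1 and C6, and the two ends differ as drawn: C1 holds the tert-butyl group, and C6 holds two hydrogens. The remaining changes are changes of order between atoms already bonded. C1-C7 rises to a double bond. C5-C6 rises to a double bond. C7-C5 drops to a single bond. O4-C2 rises to a double bond, so C2 leaves with two double bonds to oxygen, as carbon dioxide.

The chain of C1, C7, C5 and C6 leaves as the diene, with a methylene end at C6 and the tert-butyl group at the far end, on C1. The double bond C1-C7 is drawn cis, with the tert-butyl group and C5 on the same side. C1 is an alkene carbon in the diene, and the stereocentre of the reactant has gone.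

How far along its path does the saddle point of this step lie?

How far a bond has come means the share that it has made of its change in Wiberg bond order between the path's two ends; energies are electronic, at B3LYP-D3(BJ)/def2-SVP, in the gas phase, counted from the minimum at the reactant end of the path. 49.9 kcal/mol up to the saddle point, +4.4 kcal/mol from end to end of the path. At the saddle point C1-C2 measures 1.78 Å (bond order 0.61) and C6-O4 measures 2.21 Å (bond order 0.28). On the mean the two breaking bonds have come 54% of their way at the saddle point; the 409 steps of its class computed alike show a median of 53%, eight of ten between 50% and 56%: this step lies inside that span. Up to a reaction energy of -0.4 kcal/mol, their median, these steps make up the half with the lower reaction energies, with saddle points at a median of 53%; the other half at 54%: within a point of each other: in this class the two halves do not part; this step is of the half with the higher reaction energies. Its class beside two others computed alike, in the order of their median reaction energies; each gives that median and the median of how far the bonds have come at the saddle points: 274 steps of the kind a retro-Diels-Alder loss of dinitrogen from a 3,6-dihydropyridazine to a diene: -31.5 kcal/mol, 38%; 90 steps of the kind a [3,3]-sigmatropic rearrangement of an allylic imidate to an amide (the Overman type): -19.1 kcal/mol, 45%; this step's own class, 409 steps: -0.4 kcal/mol, 53%. Of every 100 steps of this step's class 0 have the bond in C1-C2's place further along at the saddle point, 100 the one in C6-O4's place, and in 0 the two are level or no call can be made; in this step C6-O4 is the further along. On a next step of this step's class allow for 3 points to either side of the class's median: eight of ten or more of its steps lie within that.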